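The groups at the reacting atoms can be read from the drawing `COC[C-:10]([N+:2](C)=[CH2:6])[CH:3]=[C:5](C)[CH3:1]>>COC/[C:10]([N:2](C)[CH3:6])=[CH:3]/[C:5](C)=[CH2:1]`: C1 is a methyl carbon on C5, and C6 is a methylene end on N2.

The step drawn here, read from left to right, is a [1,6] shift of hydrogen from a methyl group, cis to the dipole on the far carbon of the vinyl group, to the methylene end of a vinyl azomethine ylide, giving an N-methyl-1-aminodiene.

The reactant `COC[C-:10]([N+:2](C)=[CH2:6])[CH:3]=[C:5](C)[CH3:1]` is an ylide with a formal positive charge on N2 and a formal negative charge on C10. N2 carries a methyl group and is doubly bonded to C6. C10 carries a methoxymethyl group and is bonded to N2 and C3. C3 bears one hydrogen and is doubly bonded to C5, and C5 carries, besides C1, a second methyl group. The product `COC/[C:10]([N:2](C)[CH3:6])=[CH:3]/[C:5](C)=[CH2:1]` is a neutral diene with an amino nitrogen on C10. H1 passes from C1 to C6: the H1-C6 bond forms and the H1-C1 bond breaks. C1, which held three hydrogens, ends as a methylene carbon, and C6 ends as a methyl carbon, which gives N2 two methyl groups in the product. N2-C6 drops to a single bond, and C5-C3 drops to a single bond. C1-C5 rises to a double bond, and C3-C10 rises to a double bond. Both formal charges are gone on the product side.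

The two levels differ in how the energy is computed, not in the structures: the geometries are those of B3LYP-D3(BJ)/def2-SVP; all energies are electronic energies in the gas phase; by reaction energy is meant the difference between the reactant and the product, each at its lowest located minimum. The reaction energy of this step is -18.6 kcal/mol at B3LYP-D3(BJ)/def2-SVP, -22.5 kcal/mol at ωB97M-V/def2-TZVP: the reaction energy shifts by -3.9 kcal/mol. Within the class, over 127 counted steps, the median shift is -4.5 kcal/mol, with eight of ten between -5.7 kcal/mol and -3.3 kcal/mol; this step is among those counted and lies inside that span. For a further step in this class, take 4.5 kcal/mol off its reaction energy at B3LYP-D3(BJ)/def2-SVP to estimate the one at ωB97M-V/def2-TZVP, with a margin of 1.2 kcal/mol, that span's farthest reach from its median; what the margin covers is the shift's spread among the counted steps, not the error of either level. On this step: -18.6 kcal/mol less 4.5 kcal/mol gives -23.1 kcal/mol; the value computed at ωB97M-V/def2-TZVP is -22.5 kcal/mol, 0.6 kcal/mol away, inside the margin; if the 4.5 kcal/mol is left out, the gap comes to 3.9 kcal/mol.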